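A: The bonds to make and break stand in `C1COC([C:2]#[N+:7][CH-:6]/[CH:3]=[CH:1]\[CH3:9])O1>>C1COC(/[CH:2]=[N:7]/[CH:6]=[CH:3]\[CH:1]=[CH2:9])O1`: H9-C9 breaks and H9-C2 forms.

B: Which groups stand on or next to those atoms?

A: C9 is a methyl carbon on C1, and C1 is double-bonded to C3. C3 is joined to C6, which bears the formal negative charge. C6 is joined to N7, which bears the formal positive charge and is triply bonded to C2. C2 carries a five-membered ring with two oxygen atoms. As drawn, from left to right, this step is a [1,6] shift of hydrogen from a methyl group, cis to the dipole on the far carbon of the vinyl group, to the nitrile carbon of a C-vinyl nitrile ylide, giving a 2-azatriene.

B: What does the drawing ask of the chain between C9 and C2?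

A: C9-C1 rises to a double bond, C3-C6 rises to a double bond, and C1-C3 drops to a single bond. In the product, C2 holds the former H9 and the ring, and is double-bonded to N7. The formal charges are gone from the drawing. C6-N7 is drawn single on both sides.

B: How long are the two bonds to H9 along the way?

A: The optimised end structures have H9-C9 measuring 1.11 Å at the reactant end of the path and H9-C2 measuring 1.11 Å at the product end of the path. The saddle point shows 1.40 Å for H9-C2 and 1.31 Å for H9-C9 at the transition state.

B: How far has each bond come in its change?

A: By bond order is meant the Wiberg bond order in the IAO basis, by charge the IAO charge, at B3LYP-D3(BJ)/def2-SVP. H9-C9 stands at 45% of its change in bond order at the transition state, and H9-C2 stands at 44% of its change in bond order. H9-C9 and H9-C2 are about equally far along at the transition state.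

B: Where between reactant and product does that put the saddle point?

A: This is a central transition state.

B: And what has the chain done by then, including that drawn-alike C6-N7?

A: The chain there has C9-C1 with a bond order of 1.27 at the transition state and C3-C6 with a bond order of 1.30. Beside them stand C1-C3 with a bond order of 1.55 and C6-N7 with a bond order of 1.42.

B: Do the bonds change in a single sweep, or is there a pause on the way?

A: Along the path the bonds change in one stage.

B: What happens to the charge on the moving hydrogen and on the carbon that receives it?

A: The calculation has H9 with a charge of 0.14 e at the reactant end of the path and H9 with a charge of 0.13 e at the transition state. The receiving carbon has C2 with a charge of -0.08 e at the reactant end of the path and C2 with a charge of -0.01 e at the transition state.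

B: How high is the climb, and where does the step end?

A: Here the level is ωB97M-V/def2-TZVP//B3LYP-D3(BJ)/def2-SVP in the gas phase, energies are told in electronic energy and a barrier is measured from the minimum at the reactant end of the path, save where something else is named. The calculation gives a barrier that comes to 13.7 kcal/mol in electronic energy above the minimum at the reactant end of the path at ωB97M-V/def2-TZVP//B3LYP-D3(BJ)/def2-SVP in the gas phase. The step closes with a reaction energy of -22.0 kcal/mol in electronic energy between the minima at the two ends of the path at ωB97M-V/def2-TZVP//B3LYP-D3(BJ)/def2-SVP in the gas phase.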